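`Cl[C:2]#[N+:6][O-:9].C[C:8](C)=[N:4]C1CC1`

C2-N4 and O9-C8 are the bonds to be made in `Cl[C:2]#[N+:6][O-:9].C[C:8](C)=[N:4]C1CC1>>C[C:8]1(C)[O:9][N:6]=[C:2](Cl)[N:4]1C1CC1`, and no bond has to break outright: C2-N6 drops to a double bond and N4-C8 drops to a single bond.

As drawn, from left to right, this step is a 1,3-dipolar cycloaddition of a nitrile oxide to an imine.

Which molecules bring these atoms? `[O-:9][N+:6]#[C:2]Cl` is the nitrile oxide. Its C2 carries a chlorine atom and a triple bond to N6; N6 holds the formal positive charge, and O9, bonded to N6, holds the formal negative charge. `C[C:8](C)=[N:4]C1CC1` is the imine. Its C8 carries two methyl groups and a double bond to N4, and N4 carries a cyclopropyl group.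

What is new in the product? `C[C:8]1(C)[O:9][N:6]=[C:2](Cl)[N:4]1C1CC1` holds a ring of five atoms, closed by C2-N4 and O9-C8. C2 now bears chlorine, N6 and N4. C8 now bears two methyl groups, N4 and O9. N4 is now bonded to three carbon atoms, and the formal charges of the nitrile oxide are gone.

Both barriers are electronic energies in the gas phase, counted from the separated molecules, on geometries from B3LYP-D3(BJ)/def2-SVP.

From B3LYP/def2-SVP to B3LYP-D3(BJ)/def2-SVP this step's barrier goes from 10.3 kcal/mol to 2.0 kcal/mol: by -8.3 kcal/mol.

The median move among 76 steps of its class computed alike is -7.6 kcal/mol; eight of ten are found in the span from -9.1 kcal/mol to -5.9 kcal/mol: this step lies inside that span.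

The barrier at B3LYP-D3(BJ)/def2-SVP of a next step computed alike is estimated by its barrier at B3LYP/def2-SVP with the class's median added, give or take 1.7 kcal/mol: the sum lay that near in eight of ten or more of the steps counted.

Taken as it is, this step's barrier at B3LYP/def2-SVP misses the one at B3LYP-D3(BJ)/def2-SVP by 8.3 kcal/mol; once the median is added the distance is 0.7 kcal/mol (the sum: 2.7 kcal/mol): within the allowance.

None of the 76 steps counted is this step.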